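Read from the left of `C[N:4]([SiH3:9])[C:5](c1cc(F)cc(F)c1)=[O:2]>>C/[N:4]=[C:5](\c1cc(F)cc(F)c1)[O:2][SiH3:9]`, N4 carries a methyl group and the silyl silicon Si9, and C5 carries a phenyl ring with two fluorine atoms and a double bond to O2. On the right, Si9 stands on O2, and N4 is joined to C5 by a double bond. The drawing requires that Si9-O2 forms, Si9-N4 breaks, N4-C5 rises to a double bond and C5-O2 drops to a single bond.

As drawn, from left to right, this step is a 1,3-shift of a silyl group from nitrogen to oxygen.

The forecaster pictured a saddle point with silicon bridging nitrogen and oxygen. The forecaster reasoned that silicon would tolerate this arrangement well, so the barrier should not be high. It thought the lone pair on the carbonyl oxygen would already be aligned to attack silicon. It reasoned that the two fluorine atoms would make that oxygen a somewhat poorer donor and would raise the cost slightly.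

For the balance of the step, the amide would be expected to pay for losing the conjugation of its nitrogen with the carbonyl group. The forecaster argued that the stronger silicon-oxygen bond would pay back against this cost. It reasoned that the new carbon-nitrogen double bond would stay conjugated with the ring. The fluorine atoms were expected to tip the balance further toward the product. The forecaster concluded that the product should lie below the amide.

Barriers are counted from the reactant at its lowest located minimum; unless something else is named they are given in electronic energy, in the gas phase, at ωB97M-V/def2-TZVP//B3LYP-D3(BJ)/def2-SVP. For the migration of Si9, the calculation finds a barrier in electronic energy above the reactant at its lowest located minimum at ωB97M-V/def2-TZVP//B3LYP-D3(BJ)/def2-SVP in the gas phase that comes to 10.6 kcal/mol. The blind forecast of 25.0 kcal/mol for the barrier in electronic energy above the reactant at its lowest located minimum at ωB97M-V/def2-TZVP//B3LYP-D3(BJ)/def2-SVP in the gas phase came out 14.4 kcal/mol too high.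

The first correction yields a barrier in electronic energy with zero-point energy above the reactant at its lowest located minimum at ωB97M-V/def2-TZVP//B3LYP-D3(BJ)/def2-SVP in the gas phase that comes to 10.2 kcal/mol. The next kind of energy brings a barrier in enthalpy above the reactant at its lowest located minimum at ωB97M-V/def2-TZVP//B3LYP-D3(BJ)/def2-SVP in the gas phase that comes to 9.8 kcal/mol. The quantity that comes next is the one that enters the rate of a step. On that footing the computed value is a barrier in free energy (harmonic, 1 atm) above the reactant at its lowest located minimum at ωB97M-V/def2-TZVP//B3LYP-D3(BJ)/def2-SVP in the gas phase that comes to 10.5 kcal/mol. A switch of the standard state brings a barrier in free energy (harmonic, 1 M) above the reactant at its lowest located minimum at ωB97M-V/def2-TZVP//B3LYP-D3(BJ)/def2-SVP in the gas phase that comes to 10.5 kcal/mol. The handling of the low modes offers a barrier in free energy (low modes after Grimme, 1 atm) above the reactant at its lowest located minimum at ωB97M-V/def2-TZVP//B3LYP-D3(BJ)/def2-SVP in the gas phase that comes to 10.5 kcal/mol, and applying both options gives a barrier in free energy (low modes after Grimme, 1 M) above the reactant at its lowest located minimum at ωB97M-V/def2-TZVP//B3LYP-D3(BJ)/def2-SVP in the gas phase that comes to 10.5 kcal/mol.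

Starting the count on the path itself gives a barrier in electronic energy above the minimum at the reactant end of the path at ωB97M-V/def2-TZVP//B3LYP-D3(BJ)/def2-SVP in the gas phase that comes to 10.6 kcal/mol.

The step leads to `C/N=C(/O[SiH3])c1cc(F)cc(F)c1`. The calculation reports a reaction energy in electronic energy between the separate, relaxed molecules of the two sides at ωB97M-V/def2-TZVP//B3LYP-D3(BJ)/def2-SVP in the gas phase that comes to 3.0 kcal/mol. The blind forecast of -4.0 kcal/mol for the reaction energy in electronic energy between the separate, relaxed molecules of the two sides at ωB97M-V/def2-TZVP//B3LYP-D3(BJ)/def2-SVP in the gas phase came out 7.0 kcal/mol too low. The path shows a reaction energy in electronic energy between the minima at the two ends of the path at ωB97M-V/def2-TZVP//B3LYP-D3(BJ)/def2-SVP in the gas phase that comes to 3.0 kcal/mol. The geometry level has a reaction energy in electronic energy between the minima at the two ends of the path at B3LYP-D3(BJ)/def2-SVP in the gas phase that comes to 4.6 kcal/mol.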